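What do people mean by "the barrier" of a step, when one saddle point can be quoted with several different numbers?

Let us start from the molecules themselves, with the step drawn out in full: `COC(=O)[C:8]#[N+:9][S-:1].CN(c1ccccc1)[C:2]#[N:4]>>COC(=O)[c:8]1[n:9][s:1][c:2](N(C)c2ccccc2)[n:4]1`. On the left, C8 carries the methyl ester group and is triply bonded to N9. N9 in turn carries S1, with a formal positive charge on N9 and a formal negative charge on S1. In the partner, C2 is triply bonded to N4, and C2 carries a nitrogen that bears a methyl group and a phenyl ring. On the right, two new bonds have formed, C8-N4 and S1-C2, and the atoms S1, C2, N4, C8 and N9 now make up one ring. The ester group is still on C8, and the nitrogen with its methyl and phenyl groups is still on C2.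

The step drawn here, read from left to right, is a 1,3-dipolar cycloaddition of a nitrile sulfide to a cyano group.

That gives us our questions. How high does the saddle point of this step lie, and counted from where? What happens to that figure when the geometries stay and the method for the energy changes? And where does the step end up?

We need one convention for all of that: the level is ωB97M-V/def2-TZVP//B3LYP-D3(BJ)/def2-SVP in the gas phase, the energies are given in electronic energy and a barrier is counted from the separated molecules, unless something else is named. Counted that way, the step has a barrier of 8.7 kcal/mol in electronic energy above the separated molecules at ωB97M-V/def2-TZVP//B3LYP-D3(BJ)/def2-SVP in the gas phase.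

Now leave every atom where it is and change only the method that evaluates the energy. Keeping the structures of the saddle point and of the minima on both sides as B3LYP-D3(BJ)/def2-SVP gave them, the barrier in electronic energy above the separated molecules in the gas phase is 4.8 kcal/mol at B3LYP-D3(BJ)/def2-SVP, 12.4 kcal/mol at B3LYP/6-31G(d), 9.7 kcal/mol at M06-2X/6-311+G(d,p), 8.4 kcal/mol at M06-2X/6-31G(d) and 8.7 kcal/mol at ωB97M-V/def2-TZVP. Each figure belongs to the same saddle point and carries the name of its level.

The level that produced the geometries makes a natural yardstick, and each other level can be held against it. Against that yardstick, in electronic energy in the gas phase, the change from B3LYP-D3(BJ)/def2-SVP to B3LYP/6-31G(d)//B3LYP-D3(BJ)/def2-SVP raises the barrier, counted from the separated molecules, by 7.6 kcal/mol. Next, in electronic energy in the gas phase, the change from B3LYP-D3(BJ)/def2-SVP to M06-2X/6-311+G(d,p)//B3LYP-D3(BJ)/def2-SVP raises the barrier, counted from the separated molecules, by 4.9 kcal/mol. With the remaining level, in electronic energy in the gas phase, the change from B3LYP-D3(BJ)/def2-SVP to M06-2X/6-31G(d)//B3LYP-D3(BJ)/def2-SVP raises the barrier, counted from the separated molecules, by 3.6 kcal/mol.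

The barrier describes only the way up. What remains is where the path ends, with the ring closed. The step shows a reaction energy that comes to -58.4 kcal/mol in electronic energy between the minima at the two ends of the path at ωB97M-V/def2-TZVP//B3LYP-D3(BJ)/def2-SVP in the gas phase. The path has a reaction energy that comes to -48.9 kcal/mol in electronic energy between the minima at the two ends of the path at B3LYP-D3(BJ)/def2-SVP in the gas phase.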